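`CC[CH:5]=[N+:9]=[N-:7].CCOC(=O)[C:4]#[CH:2]`

The ring of reacting atoms, five at the saddle point, runs C5, N9, N7, C2, C4 and back to C5 in the step `CC[CH:5]=[N+:9]=[N-:7].CCOC(=O)[C:4]#[CH:2]>>CCOC(=O)[C:4]1=[CH:2][N:7]=[N:9][C@H:5]1CC`. The step drawn here, read from left to right, is a 1,3-dipolar cycloaddition of a diazo compound to an alkyne. On the diazo side, `CC[CH:5]=[N+:9]=[N-:7]`, C5 carries the ethyl group and is bonded to N9, and N7 stands at the end of the chain. On the alkyne side, `[CH:2]#[C:4]C(=O)OCC`, C4 carries the ester group and C2 carries the terminal hydrogen. Two bonds form, C5-C4 and N7-C2, while C5-N9 drops to a single bond and C2-C4 drops from a triple to a double bond. In the product, `CCOC(=O)[C:4]1=[CH:2][N:7]=[N:9][C@H:5]1CC`, a five-membered ring holds all of these atoms, with the ester group on C4 and the ethyl group on C5.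

The saddle point and the minima on both sides were optimised at B3LYP-D3(BJ)/def2-SVP in the gas phase, and each other level named below is a single point on those structures. How high does the saddle point stand above the separated molecules? How far does that number differ from one level to another, and which way does each change of level take it? What follows is electronic energy at B3LYP-D3(BJ)/def2-SVP in the gas phase, with each barrier counted from the separated molecules, wherever nothing else is named.

Two of the other levels share a basis set and come first. Going from B3LYP-D3(BJ)/def2-SVP to B3LYP/6-31G(d)//B3LYP-D3(BJ)/def2-SVP, in electronic energy in the gas phase, raises the barrier, counted from the separated molecules, by 5.5 kcal/mol. For the second of that pair, going from B3LYP-D3(BJ)/def2-SVP to B3LYP-D3(BJ)/6-31G(d)//B3LYP-D3(BJ)/def2-SVP, in electronic energy in the gas phase, lowers the barrier, counted from the separated molecules, by 1.3 kcal/mol. Two further levels differ from the geometry's own in both functional and basis set. With the first of them, going from B3LYP-D3(BJ)/def2-SVP to PBE0-D3(BJ)/def2-TZVP//B3LYP-D3(BJ)/def2-SVP, in electronic energy in the gas phase, moves the barrier, counted from the separated molecules, by 0.9 kcal/mol: the two values count as about the same. With the second, going from B3LYP-D3(BJ)/def2-SVP to ωB97X-D/6-311+G(d,p)//B3LYP-D3(BJ)/def2-SVP, in electronic energy in the gas phase, raises the barrier, counted from the separated molecules, by 4.1 kcal/mol.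

The barriers themselves come next, in the same order of levels. Keeping the structures of the saddle point and of the minima on both sides as B3LYP-D3(BJ)/def2-SVP gave them, the barrier in electronic energy above the separated molecules in the gas phase is 5.1 kcal/mol at B3LYP-D3(BJ)/def2-SVP, 10.6 kcal/mol at B3LYP/6-31G(d), 3.8 kcal/mol at B3LYP-D3(BJ)/6-31G(d), 6.0 kcal/mol at PBE0-D3(BJ)/def2-TZVP and 9.2 kcal/mol at ωB97X-D/6-311+G(d,p).

The two sides of the step also stand apart in energy, and the same question applies to that number. The passage from the two starting molecules to the ring carries a reaction energy of -62.9 kcal/mol in electronic energy between the separate, relaxed molecules of the two sides at B3LYP-D3(BJ)/def2-SVP in the gas phase. Next in the same order stands a reaction energy of -59.6 kcal/mol in electronic energy between the separate, relaxed molecules of the two sides at B3LYP/6-31G(d)//B3LYP-D3(BJ)/def2-SVP in the gas phase. Its partner on that basis set gives a reaction energy of -66.3 kcal/mol in electronic energy between the separate, relaxed molecules of the two sides at B3LYP-D3(BJ)/6-31G(d)//B3LYP-D3(BJ)/def2-SVP in the gas phase. The calculation then arrives at a reaction energy of -67.4 kcal/mol in electronic energy between the separate, relaxed molecules of the two sides at PBE0-D3(BJ)/def2-TZVP//B3LYP-D3(BJ)/def2-SVP in the gas phase. The last entry in this order is a reaction energy of -64.9 kcal/mol in electronic energy between the separate, relaxed molecules of the two sides at ωB97X-D/6-311+G(d,p)//B3LYP-D3(BJ)/def2-SVP in the gas phase.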